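`COC(OC)[C:1](=[CH2:8])[O:3][B:7](C)C.[CH2:6]=[O:5]`

The question is which bonds change in the step below and what reaction energy the calculation gives for it. Read off the structures, with a dimethoxymethyl group on the reacting carbon C1 and two methyl groups on boron, the step is `COC(OC)[C:1](=[CH2:8])[O:3][B:7](C)C.[CH2:6]=[O:5]>>COC(OC)[C:1]([CH2:8][CH2:6][O:5][B:7](C)C)=[O:3]`. The step drawn here, read from left to right, is an aldol addition of a boron enolate to an aldehyde over a ring of six in which boron passes from the enolate's oxygen to the aldehyde's. The ring of six runs through C1, C8, C6, O5, B7 and O3, and back to C1. The enolate is `[CH2:8]=[C:1]([O:3][B:7](C)C)C(OC)OC`: C1 is double-bonded to the methylene end C8, and O3 links C1 to the boron atom B7. The aldehyde is `[CH2:6]=[O:5]`, formaldehyde, whose carbon C6 bears two hydrogens and a double bond to O5. The one molecule on the product side is `COC(OC)[C:1](=[O:3])[CH2:8][CH2:6][O:5][B:7](C)C`, a ketone with a chain of C8 and C6 that ends at O5, and O5 carries the dimethylboryl group. All three molecules are neutral as drawn, with no formal charges. C8-C6 forms between the methylene ends of the two reactants, and B7-O5 forms between boron and the aldehyde's oxygen. O3-B7 breaks, which leaves O3 bonded to C1 alone. C1-O3 rises to a double bond, C8-C1 drops to a single bond, and O5-C6 drops to a single bond. Each reaction energy is the difference between the separate, relaxed molecules of the two sides: what the product side has, less what the reactant side has; the geometries, the harmonic frequencies and the energies all come from one level, B3LYP-D3(BJ)/def2-SVP in the gas phase; in this class two molecules become one; 298.15 K, every species an ideal gas at 1 atm; the entropy term means minus the temperature times the entropy of the product side less that of the reactant side, so lost entropy shows as a plus. The correction of this step is +14.3 kcal/mol: its reaction energy is -35.3 kcal/mol in electronic energy and -21.0 kcal/mol in free energy. By itself the entropy term is +10.9 kcal/mol: of two molecules' translation and rotation only one molecule's is left in the product; the remaining +3.4 kcal/mol of the correction comes from zero-point energy and thermal enthalpy. Leaving the class aside and counting all 30,148 computed steps in which two molecules become one, none larger than 28 non-hydrogen atoms, the corrections have +18.1 kcal/mol as their median, and four in five of them lie from +16.0 kcal/mol to +19.8 kcal/mol; a step of an unknown class can go by the rule by the count of molecules: add 18.1 kcal/mol to its electronic reaction energy, with a margin of 2.1 kcal/mol. That count is mostly of cycloadditions, though, and a whole class of any kind can lie outside its margin, often at about 15 kcal/mol. Narrowed to this class (70 counted steps) the median correction is +16.3 kcal/mol and four in five fall between +15.0 kcal/mol and +16.9 kcal/mol; this step lies under that range. Knowing the class sharpens the estimate: add 16.3 kcal/mol to the electronic reaction energy of a further step to reach the one in free energy, margin 1.3 kcal/mol, and at least four in five of the counted corrections lie that near the median; the two margins come from how far the corrections scatter; the error of the level itself is in neither. Worked on this step, the rule by the count of molecules gives -17.2 kcal/mol; the calculation has -21.0 kcal/mol; the two lie 3.8 kcal/mol apart, outside the count's margin of 2.1 kcal/mol. With the class's median instead, -35.3 kcal/mol plus 16.3 kcal/mol makes -19.0 kcal/mol, 2.0 kcal/mol away from the computed -21.0 kcal/mol, outside the class's margin of 1.3 kcal/mol; the nearer estimate is the class's.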